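`CCOC(=O)c1ccc([N:3]2[CH2:4][C:8]2(C#N)C#N)cc1`

Starting from the drawing: C8 carries two cyano groups and no hydrogen, C4 is a plain methylene, and N3 carries a benzene ring with an ethyl ester group on the ring carbon opposite the one joined to nitrogen. The reaction as drawn: `CCOC(=O)c1ccc([N:3]2[CH2:4][C:8]2(C#N)C#N)cc1>>CCOC(=O)c1ccc([N+:3](=[CH2:4])[C-:8](C#N)C#N)cc1`. The reactant is a neutral molecule built around a three-membered ring of N3, C4 and C8, one nitrogen and two carbons. N3 has three bonds, two inside that ring and one to the benzene ring. C8 has four, two inside the ring and one to the carbon of each cyano group. C4 has two inside the ring and two to hydrogen. The ester group reaches the benzene ring through its carbonyl carbon, with the ethyl group on the single-bonded oxygen. This is one molecule going to one isomer, with no partner and nothing lost. Between the two ring carbons, C8-C4 breaks, and the three-membered ring opens. In the product, N3-C4 rises to a double bond, N3 now bears a formal positive charge, and C8, down to three bonds, bears a formal negative charge, the two charges cancelling to leave the molecule neutral overall.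

We have computed 49 reactions of this reaction's class ourselves and counted them into a card (a summary in numbers, counted over reactions of one class); as drawn, each of them is a ring opening of an aziridine to an azomethine ylide; they all start from an aziridine-2,2-dicarbonitrile with an aryl or hetaryl group on nitrogen. The setting: electronic energy, ωB97M-V/def2-TZVP//B3LYP-D3(BJ)/def2-SVP, the gas phase; a barrier is measured from the minimum at the reactant end of the path. Half of the card's barriers lie under 32.6 kcal/mol, half over it; the middle eight tenths reach from 32.1 kcal/mol to 33.5 kcal/mol. For a member left out, the estimate by the others' median lies 0.6 kcal/mol from its calculated barrier on the mean; it comes within two kcal/mol for 98% of the members. The card's estimate for this reaction, made without it, comes to 32.6 kcal/mol. 32.8 kcal/mol is the barrier from this reaction's own calculation. Held against the range that eight in ten of the card's barriers fill, this barrier lies inside it. The estimate stands 0.2 kcal/mol too low, which is smaller than the 0.6 kcal/mol that the card errs by on the mean. At the saddle point, in eight of ten of the card's reactions C8-C4 measures between 2.00 Å and 2.02 Å; the card's estimate is 2.01 Å, the calculated length 2.01 Å.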